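Faced with `FC(F)[CH2:9][OH:8].CCC[N:5]=[C:7](C)C>>FC(F)[CH:9]=[O:8].CCC[NH:5][CH:7](C)C`, the forecaster reasoned that H9 would leave C9 as a hydride for C7 and that H8 would cross to N5 as a proton.

The step drawn here, read from left to right, is an uncatalysed transfer of two hydrogens from an alcohol to an imine.

Let us read the drawing slowly before we go on with that line of thought. Partner A is `[OH:8][CH2:9]C(F)F`, which bears H8, H9, O8 and C9, and partner B is `CCC[N:5]=[C:7](C)C`, which bears N5 and C7. C9 carries O8, H9 and the difluoromethyl group. N5 is doubly bonded to C7, N5 carries a propyl chain, and C7 carries two methyl groups. Two bonds form, H9-C7 and H8-N5, and two break, H9-C9 and O8-H8. We see both moving hydrogens start on partner A and end on partner B. On the right of the arrow, C9-O8 rises to a double bond and C7-N5 drops to a single bond.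

With those atoms in view, the forecaster pictured both hydrogens moving through one ring-shaped transition state. The forecaster reasoned that the difluoromethyl group would pull electron density from C9 and make the hydride less willing to leave. That same group should make the hydroxyl proton more acidic and ease the proton's share of the event. The forecaster thought that C7 would be a fair hydride acceptor and that N5 would be a good proton acceptor. The forecaster argued that a direct hydride shift between two carbons would demand a tightly compressed geometry with no catalyst to polarise either partner. The forecaster concluded that the fluorines and that compression should raise the barrier, with zero-point effects lowering it slightly. For the geometry, the forecaster pictured a roughly symmetric hydride bridge between C9 and C7. Both N5 and the fluorines should help O8-H8 along further than H9-C9. Taking the hydride and the proton in one view, the forecaster concluded that the transition state should sit centrally along the path.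

Now we turn to the saddle point of the calculation. Its structure has a single imaginary frequency of 568i cm-1. H9-C7 makes up 44% of the stretching of the four forming and breaking bonds in the imaginary mode, and O8-H8 makes up 30% of the stretching of the four forming and breaking bonds in the imaginary mode. H9-C9 makes up 23% of the stretching of the four forming and breaking bonds in the imaginary mode, and H8-N5 makes up 2% of the stretching of the four forming and breaking bonds in the imaginary mode.

How far has H9 travelled from C9? The path opens with H9-C9 measuring 1.11 Å at the reactant end of the path, and the saddle point has H9-C9 measuring 1.27 Å at the transition state. The forecast of 1.40 Å for H9-C9 was 0.13 Å too long. On the receiving side we find H9-C7 measuring 1.52 Å, then H9-C7 measuring 1.12 Å at the product end of the path.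

What of the second hydrogen? We begin from O8-H8 measuring 1.00 Å at the reactant end of the path and come to O8-H8 measuring 1.64 Å at the transition state. The forecast of 1.15 Å for O8-H8 was 0.49 Å too short. Its new partner gives H8-N5 measuring 1.06 Å, then H8-N5 measuring 1.02 Å at the product end of the path.

Lengths are one ruler and bond orders are another, so we pick up the second one: bond orders are Wiberg bond orders in the IAO basis and charges are IAO charges, at B3LYP-D3(BJ)/def2-SVP. Around H8, the optimised structure has an O8-H8 bond order of 0.14 at the transition state and an H8-N5 bond order of 0.75. Around H9, we read an H9-C9 bond order of 0.58 and an H9-C7 bond order of 0.31. The two heavy-atom bonds stand at a C9-O8 bond order of 1.36 and a C7-N5 bond order of 1.36. Partner A has taken up 0.15 e of charge at the transition state, and partner B has given up 0.15 e of charge at the transition state.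

Where does each bond stand on its own road? O8-H8 has covered 82% of the way to its product bond order at the transition state, and H8-N5 has covered 80% of the way to its product bond order. H9-C9 has covered 38% of the way to its product bond order, and H9-C7 has covered 34% of the way to its product bond order. The four forming and breaking bonds have made 58% of their change in bond order on average. For the balance among them we have a synchronicity of 0.74 at the transition state. The blind forecast that the transition state would be central holds: the transition state is central. Along the path the bonds change in one stage, and along the path O8-H8 and H8-N5 change together. As for the two bonds that leave partner A, along the path O8-H8 changes before H9-C9.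

That leaves the cost, and we fix our terms before we talk about it: here the level is ωB97M-V/def2-TZVP//B3LYP-D3(BJ)/def2-SVP in the gas phase, energies are told in electronic energy with zero-point energy and a barrier is measured from the complex of the two partners, save where something else is named. What does each partner pay to reach this geometry? The electronic distortion energy of partner A at B3LYP-D3(BJ)/def2-SVP in the gas phase, 97.7 kcal/mol, is larger than that of partner B, 11.6 kcal/mol. The 97.7 kcal/mol of electronic energy to distort partner A, the 11.6 kcal/mol of electronic energy to distort partner B and the electronic interaction energy of -95.4 kcal/mol between them add up to the barrier of 13.9 kcal/mol in electronic energy above the separated molecules at B3LYP-D3(BJ)/def2-SVP in the gas phase. Looking across the whole step, we have a reaction energy of 13.2 kcal/mol in electronic energy with zero-point energy between the minima at the two ends of the path at ωB97M-V/def2-TZVP//B3LYP-D3(BJ)/def2-SVP in the gas phase. The climb comes out as a 34.6 kcal/mol barrier in electronic energy with zero-point energy above the complex of the two partners at ωB97M-V/def2-TZVP//B3LYP-D3(BJ)/def2-SVP in the gas phase. The blind forecast of 36.0 kcal/mol for the barrier in electronic energy with zero-point energy above the complex of the two partners at ωB97M-V/def2-TZVP//B3LYP-D3(BJ)/def2-SVP in the gas phase was 1.4 kcal/mol too high, which counts as a hit.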